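`O=[N+]([O-])c1cccc(-c2cc[n:3][c:7]([N:4]=[N+:2]=[N-:8])c2)c1`

One bond has to be made here, N3-N8, and no bond between two atoms has to be broken outright: the ring nitrogen N3 of a pyridine joins to N8, the far end of an azide on the same molecule. The starting material is `[N-]=[N+]=Nc1cc(-c2cccc([N+](=O)[O-])c2)ccn1`, and with the reacting atoms labelled it reads `O=[N+]([O-])c1cccc(-c2cc[n:3][c:7]([N:4]=[N+:2]=[N-:8])c2)c1`. Taking it apart as a synthetic chemist does, there is a pyridine ring with two groups on it. The azide sits on C7, the ring carbon bonded directly to N3. Its three nitrogens form a chain leading away from the ring: N4 is attached to C7, N2 is the middle atom with a formal positive charge, and N8 is the end atom with a formal negative charge. The other group is a nitrophenyl ring, attached to the pyridine carbon straight across the ring from N3. One unsubstituted ring carbon lies between that carbon and C7. On the phenyl ring, the nitro group stands meta to the link with the pyridine.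

Both ends of the new bond belong to one molecule, so there is no partner to bring in, and nothing leaves. In the same step, C7-N4, drawn as a single bond in the azide, gains double-bond character. The product is `O=[N+]([O-])c1cccc(-c2ccn3nnnc3c2)c1`, labelled `O=[N+]([O-])c1cccc(-c2cc[n:3]3[n:8][n:2][n:4][c:7]3c2)c1`. It is a bicycle: a five-membered ring of four nitrogens and one carbon, fused to a six-membered ring. Going round the new ring, the atoms are N3, N8, N2, N4 and C7, and the old pyridine ring shares N3 and C7 with it. The azide is gone as a group, and its three nitrogens are now ring atoms. The nitrophenyl ring stays on the same carbon, with its nitro group still meta to the link.

For this reaction's class there is a card, counted over 57 reactions that we computed ourselves; as drawn, each is an azide-tetrazole ring closure, and each has a path that joins its two ends; all of them start from a 2-azidopyridine with a group at position 4. Energies are electronic energies at ωB97M-V/def2-TZVP//B3LYP-D3(BJ)/def2-SVP in the gas phase; a barrier counts from the minimum at the reactant end of the path. On the card the middle eight tenths of the barriers run from 19.7 kcal/mol to 20.4 kcal/mol, around a median of 20.1 kcal/mol. How far such an estimate carries, the members show: left out in turn and given the median of the others, they are missed by 0.2 kcal/mol on the mean; for 100% of them the estimate lies within two kcal/mol. The card's estimate for this reaction, made without it, comes to 20.1 kcal/mol. Calculated, the barrier is 20.3 kcal/mol. That lies at the upper edge of the span of the card's middle eight tenths. The estimate is 0.2 kcal/mol too low; this miss is about as large as the card's mean error, 0.2 kcal/mol. At the saddle point, for N3-N8 the card's middle eight tenths run from 1.97 Å to 1.99 Å, the card's estimate is 1.98 Å, the calculated length 1.97 Å. By how far its bonds have changed, this is an early transition state.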